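At the reactant end of the path lie two partners, the amine borane `COC[NH2+:8][BH3-:1]` and the imine `CC/[CH:2]=[N:7]/C`. In the amine borane, B1 and N8 are joined, with a formal negative charge on boron and a formal positive charge on nitrogen. B1 carries three hydrogens, one of them named H1. N8 carries two hydrogens, one of them named H8, and a methoxymethyl group. In the imine, C2 and N7 share a double bond; C2 bears an ethyl group and one hydrogen, and N7 bears a methyl group. The step as drawn is `COC[NH2+:8][BH3-:1].CC/[CH:2]=[N:7]/C>>COC[NH:8][BH2:1].CC[CH2:2][NH:7]C`. As drawn, from left to right, this step is a transfer of two hydrogens from an amine borane to an imine.

Read from left to right, the drawing has two bonds forming and two breaking. H8-N8 breaks and H8-N7 forms, so H8 passes from one nitrogen to the other. B1-H1 breaks and H1-C2 forms, so H1 passes from boron to carbon. C2-N7 drops to a single bond. On the right-hand side stand two neutral molecules, `[BH2:1][NH:8]COC` and `CC[CH2:2][NH:7]C`. N7 there carries one hydrogen, the former H8, and C2 carries two, one of them the former H1, while B1 keeps two hydrogens and N8 keeps one. The methoxymethyl group on N8, the ethyl group on C2 and the methyl group on N7 appear on that side as they were drawn on the left.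

The discussion now follows the path through distances, bond orders and energies. Here, bond orders are Wiberg bond orders in the IAO basis. For the energies, the setting, unless another is named: electronic energy, B3LYP-D3(BJ)/def2-SVP, the gas phase, with a barrier measured from the complex of the two partners.

The atoms to watch are H8 and H1, each with its old partner and its new one: N8 and N7 for H8, B1 and C2 for H1. At 4% of the stretch of the path in which the bonds change, the electronic energy at B3LYP-D3(BJ)/def2-SVP in the gas phase is 10.7 kcal/mol above the complex of the two partners, with H8-N7 at 1.66 Å (bond order 0.15), H1-C2 at 2.04 Å (0.05), H8-N8 at 1.06 Å (0.75), B1-H1 at 1.22 Å (0.91).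

Where does the transition state lie? The transition state comes at 37% of the stretch of the path in which the bonds change. The four forming and breaking bonds have made 37% of their change in bond order at the transition state, on average: by that measure (under 40% early, over 60% late) it is early; where it lies on the way, in per cent of the stretch, is another measure. How high does the transition state stand? The climb comes out as a barrier of 20.2 kcal/mol in electronic energy above the complex of the two partners at B3LYP-D3(BJ)/def2-SVP in the gas phase, next to a barrier of 24.0 kcal/mol in electronic energy above the complex of the two partners at ωB97M-V/def2-TZVP//B3LYP-D3(BJ)/def2-SVP in the gas phase.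

The two hydrogens come next, at that saddle point. For H8, at the transition state, H8-N8 and H8-N7 are about equally far along. For H1, B1-H1 and H1-C2 are about equally far along at the transition state. Along the path the bonds change in one stage.

The same four bonds, H8-N7, H1-C2, H8-N8 and B1-H1, come up again on the far side of the transition state. At 97% of the stretch of the path in which the bonds change, the electronic energy at B3LYP-D3(BJ)/def2-SVP in the gas phase is 8.5 kcal/mol below the complex of the two partners, with H8-N7 at 1.02 Å (bond order 0.88), H1-C2 at 1.12 Å (0.87), H8-N8 at 2.12 Å (0.03), B1-H1 at 1.97 Å (0.07). The path goes on beyond the point at 97% of that stretch: the energy there is still 11.3 kcal/mol above the minimum at the product end of the path. The step has a reaction energy of -19.8 kcal/mol in electronic energy between the minima at the two ends of the path at B3LYP-D3(BJ)/def2-SVP in the gas phase.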